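Start with what the forecaster could see, and what it could not. It had the two drawn molecules, the list of bonds that change, the method and the medium. It had no energy, no length and no bond order from any calculation. You are in the same position for the next few minutes, so look at the drawings with me.

To name the two molecules: partner A is `C[C:1]#[N+:7][O-:4]`, which bears C1, O4 and N7, and partner B is `[CH2:8]=[C:3](COC)C(=O)OC`, which bears C3 and C8. Here is the whole step with its labels: `C[C:1]#[N+:7][O-:4].COC[C:3](C(=O)OC)=[CH2:8]>>COC[C@@:3]1(C(=O)OC)[O:4][N:7]=[C:1](C)[CH2:8]1`. What can you read off? C1-C8 forms and O4-C3 forms. The product `COC[C@:3]1(C(=O)OC)[CH2:8][C:1](C)=[N:7][O:4]1` contains a ring of five atoms. C8 is a methylene end with nothing else on it. C3 carries the ester group and the methoxymethyl group.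

How did the forecast go from there? The forecaster reasoned that C1 would reach the open methylene carbon C8 readily, so this contact should already be tight at the saddle point. It expected the oxygen end to stay further out, since O4 would have to approach a carbon flanked by two substituents. The forecaster argued that the ester group would pull electron density away from C3 in a way that should not help an incoming oxygen. On the energy, the forecaster thought that additions of this kind onto such an alkene would cost little. It expected the substituents on C3 and the loss of conjugation to the ester to add something to that cost. With both forming bonds still expected to be long and the pi systems expected to be intact, the forecaster concluded that the saddle point would come early on the path.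

Now to the calculation, beginning with geometry. At the saddle point the reacting atoms form a ring of five atoms, with the ester carbonyl group s-cis to the C8-C3 double bond. How close have the two carbon atoms come? The optimised structure shows a C1-C8 distance of 2.17 Å at the transition state, against a C1-C8 distance of 1.51 Å at the product end of the path. The blind forecast of 2.20 Å for C1-C8 at the transition state came out 0.03 Å too long, which counts as a hit. And the oxygen end? There you find an O4-C3 distance of 2.42 Å, and the finished ring has an O4-C3 distance of 1.46 Å at the product end of the path. For this second contact, the blind forecast of 2.45 Å for O4-C3 at the transition state came out 0.03 Å too long, which counts as a hit.

Distances are one way of looking at a bond; bond orders are another. A word on terms before we use them: by bond order is meant the Wiberg bond order in the IAO basis, by charge the IAO charge, at B3LYP-D3(BJ)/def2-SVP. In the calculation, C1-C8 has made 31% of its change in bond order at the transition state, and O4-C3 has made 18% of its change in bond order. What about the bonds that were already there? The dipole keeps a bond order of 2.12 for C1-N7 and a bond order of 1.41 for N7-O4. The alkene keeps a bond order of 1.59 for C8-C3. One summary figure for the new bonds is available: on average the two forming bonds stand at 25% of their change in bond order. Where on the path does the saddle point stand, then? The blind forecast that the transition state would be early holds: this is an early transition state.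

You may also ask how the path itself looks. Followed from end to end, the path runs in one stage, and along the path O4-C3 lags behind C1-C8.

That leaves the energies, and they need a convention before any of them is quoted. Throughout, energies are given in electronic energy at M06-2X/def2-TZVP//B3LYP-D3(BJ)/def2-SVP in the gas phase, unless something else is named, and a barrier is counted from the complex of the two partners. What does the ring closure give back? From one end of the path to the other the computation yields a reaction energy in electronic energy between the minima at the two ends of the path at M06-2X/def2-TZVP//B3LYP-D3(BJ)/def2-SVP in the gas phase that comes to -37.6 kcal/mol. How high is the climb? The two partners, once they sit in their complex, face a barrier in electronic energy above the complex of the two partners at M06-2X/def2-TZVP//B3LYP-D3(BJ)/def2-SVP in the gas phase that comes to 18.9 kcal/mol. On the height of that climb, the blind forecast of 14.0 kcal/mol for the barrier in electronic energy above the complex of the two partners at M06-2X/def2-TZVP//B3LYP-D3(BJ)/def2-SVP in the gas phase came out 4.9 kcal/mol too low.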